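`CC(C)(C)[N:8]([C:7](C)=[O:9])[SiH3:3]>>CC(C)(C)/[N:8]=[C:7](\C)[O:9][SiH3:3]`

`CC[N:8]([SiH3:3])[C:7](C)=[O:9]>>CC/[N:8]=[C:7](\C)[O:9][SiH3:3]`

Read from left to right, both reactions drawn here are of one class: each is a 1,3-shift of a silyl group from nitrogen to oxygen.

One change separates the two structures: the group on N8 is a tert-butyl group in the tert-butyl member and an ethyl group in the ethyl member. That group is bonded directly to N8, one of the atoms whose bonds change. Each reactant is an acetamide: C7 carries a methyl group and is double-bonded to O9, and N8 bears the silyl group, with Si3 as its silicon, beside the varied group. In both reactions the Si3-O9 bond forms and the Si3-N8 bond breaks. As drawn, N8-C7 rises to a double bond and C7-O9 drops to a single bond. Each product is a silyl imidate, with the silyl group on oxygen and the methyl group still on C7.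

At 1.0 kcal/mol or less a gap counts as too close to call; the two barriers have one kind of zero: the reactant at its lowest located minimum; the energies at both levels rest on the geometries optimised at B3LYP-D3(BJ)/def2-SVP; all barriers here are electronic energies in the gas phase.

At B3LYP/def2-SVP the barrier is 6.5 kcal/mol for the tert-butyl member and 12.5 kcal/mol for the ethyl member: the two lie 6.0 kcal/mol apart, and the tert-butyl member has the lower barrier.

The barriers at B3LYP-D3(BJ)/def2-SVP are 7.6 kcal/mol for the tert-butyl member and 13.6 kcal/mol for the ethyl member; between the two lies a gap of 6.0 kcal/mol, the tert-butyl member being the lower.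

Set against B3LYP/def2-SVP, B3LYP-D3(BJ)/def2-SVP moves the tert-butyl member's barrier by +1.1 kcal/mol and the ethyl member's by +1.1 kcal/mol; the gap, the ethyl member's barrier less the tert-butyl member's, stays at +6.0 kcal/mol: no move, to the tenth.

Over 244 counted pairs, made of 171 reactions of this class, 1.0 kcal/mol is the median size of a barrier's move and 0.2 kcal/mol that of a gap's; eight of ten gaps move by 0.5 kcal/mol or less; where the gap is called at B3LYP/def2-SVP, in 166 pairs, the order holds at B3LYP-D3(BJ)/def2-SVP in 157, turns in none and is too close to call in 9; this pair is among those counted.

If a further pair of this class is in question, the estimate of the gap at B3LYP-D3(BJ)/def2-SVP is the gap at B3LYP/def2-SVP, to within 0.5 kcal/mol in eight cases of ten; the barriers themselves move at least twice as far: 1.0 kcal/mol in the median against 0.2 kcal/mol; none of these numbers says how accurate either level is.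

Here the gap moves by 0.0 kcal/mol and so lies within the 0.5 kcal/mol that eight of ten keep; the pair's order holds: the tert-butyl member has the lower barrier at B3LYP/def2-SVP and at B3LYP-D3(BJ)/def2-SVP.

How often such an estimate holds was counted on some computed cases of the class; for further cases it may hold less often.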